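Student: a paper quotes one barrier for this rearrangement; how does that number depend on the level at which it is taken?

Tutor: Start with the structure, `CC(=O)O/[CH:2]=[CH:6]\[CH2:4][O:8][CH:5]=[CH2:9]`. An acetoxy group sits on C2, which is doubly bonded to C6. C6 carries the methylene carbon C4, and C4 is joined to the ether oxygen O8. On the other side of O8 stands a vinyl group, C5 doubly bonded to the terminal methylene C9. Now look at the product, `CC(=O)O[C@@H:2]([CH2:9][CH:5]=[O:8])[CH:6]=[CH2:4]`. The bond C9-C2 forms, and O8-C4 breaks. C5-O8 rises to a double bond, which gives the aldehyde, and C4-C6 rises to a double bond, which gives the new vinyl group. C9-C5 drops to a single bond, and C6-C2 drops to a single bond, so C2 ends as a stereocentre that bears the acetoxy group. At the saddle point the reacting atoms form a ring of six atoms, in a boat shape.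

The saddle point and the minima on both sides were optimised at B3LYP-D3(BJ)/def2-SVP; every other level is a single point on those geometries. As a convention, energies are given in electronic energy at B3LYP-D3(BJ)/def2-SVP in the gas phase, unless something else is named, and a barrier is counted from the reactant at its lowest located minimum.

What does it do to the barrier to leave the geometry's own level? Which way does each shift go, and by how much? Take the other basis set without the dispersion term as the opening case: in electronic energy in the gas phase, the change from B3LYP-D3(BJ)/def2-SVP to B3LYP/6-31G(d)//B3LYP-D3(BJ)/def2-SVP raises the barrier, counted from the reactant at its lowest located minimum, by 1.2 kcal/mol. For the remaining level, in electronic energy in the gas phase, the change from B3LYP-D3(BJ)/def2-SVP to B3LYP-D3(BJ)/def2-TZVP//B3LYP-D3(BJ)/def2-SVP lowers the barrier, counted from the reactant at its lowest located minimum, by 2.0 kcal/mol.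

How high, then, are the barriers themselves? According to the calculation, the barrier in electronic energy above the reactant at its lowest located minimum in the gas phase, always with the saddle point and the minima on both sides as optimised at B3LYP-D3(BJ)/def2-SVP, comes to 32.8 kcal/mol at B3LYP-D3(BJ)/def2-SVP, 34.0 kcal/mol at B3LYP/6-31G(d) and 30.8 kcal/mol at B3LYP-D3(BJ)/def2-TZVP.

And what does the rearrangement release? At the geometry's own level the computed result is a -14.5 kcal/mol reaction energy in electronic energy between the separate, relaxed molecules of the two sides at B3LYP-D3(BJ)/def2-SVP in the gas phase. The next single point yields a -14.5 kcal/mol reaction energy in electronic energy between the separate, relaxed molecules of the two sides at B3LYP/6-31G(d)//B3LYP-D3(BJ)/def2-SVP in the gas phase. The remaining one comes out as a -15.1 kcal/mol reaction energy in electronic energy between the separate, relaxed molecules of the two sides at B3LYP-D3(BJ)/def2-TZVP//B3LYP-D3(BJ)/def2-SVP in the gas phase.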